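The bonds to be made and broken are named by the reaction as drawn, `C[SiH:5](C)[O:2]/[C:8](C(F)(F)F)=[CH:7]\[C:6](CC#N)=[O:3]>>C[SiH:5](C)[O:3]/[C:6](CC#N)=[CH:7]\[C:8](C(F)(F)F)=[O:2]`: O3-Si5 forms and O2-Si5 breaks. The step drawn here, read from left to right, is a 1,5-shift of a silyl group between the two oxygens of a silyl enol ether of a 1,3-dicarbonyl compound.

What does the migrating silicon carry? Si5 bears two methyl groups and one hydrogen. These three substituents stay on it in the step, and the fourth bond of Si5 is the one that changes its partner: in the reactant, `C[SiH:5](C)[O:2]/[C:8](=[CH:7]\[C:6](=[O:3])CC#N)C(F)(F)F`, this bond runs to O2.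

What stands at the two carbons that bear the oxygens? C8 carries O2 and a trifluoromethyl group, and a double bond joins it to C7. C6 carries O3 as a carbonyl oxygen, and also a cyanomethyl group, a methylene bound to a cyano group. C7 stands between these two carbons and bears one hydrogen. The two oxygens are thus the ends of an open chain of five atoms: O2, C8, C7, C6, O3.

Which bonds of that chain change? C6-C7 rises to a double bond, and C7-C8 drops to a single bond. C8-O2 rises to a double bond, and O3-C6 drops to a single bond.

What is new in the product, `C[SiH:5](C)[O:3]/[C:6](=[CH:7]\[C:8](=[O:2])C(F)(F)F)CC#N`? The silyl group now sits on O3, C8 is a carbonyl carbon that bears the trifluoromethyl group, and C6 keeps the cyanomethyl group and is joined by a double bond to C7. Reactant and product are isomers.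

Gas phase, electronic energies, barriers from the reactant at its lowest located minimum; the geometries come from B3LYP-D3(BJ)/def2-SVP. The barrier of this step: 13.7 kcal/mol at M06-2X/def2-TZVP; 11.4 kcal/mol at ωB97M-V/def2-TZVP; the move, -2.3 kcal/mol. For that change the class's median is -1.4 kcal/mol over 49 steps computed alike; eight of ten lie between -1.9 kcal/mol and -0.8 kcal/mol; this step lies under the lower end of that span. In eight of ten or more of these steps the class's median, added to the barrier at M06-2X/def2-TZVP, gave the barrier at ωB97M-V/def2-TZVP to within 0.6 kcal/mol: on a next step of the class computed alike allow for that much. On this step itself 13.7 kcal/mol with the median added gives 12.3 kcal/mol, 0.9 kcal/mol from the 11.4 kcal/mol at ωB97M-V/def2-TZVP: outside that allowance.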